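`O=C1CC[N+:3](=[CH2:7])[N-:4]1.CCC[CH:8]=[CH2:2]>>CCC[C@H:8]1[CH2:7][N:3]2CCC(=O)[N:4]2[CH2:2]1`

`O=C1CC[N+:3](=[CH2:7])[N-:4]1.CN(C)C(=O)[CH:8]=[CH2:2]>>CN(C)C(=O)[C@@H:8]1[CH2:7][N:3]2CCC(=O)[N:4]2[CH2:2]1`

The two reactions shown share their class: either one, taken from left to right as drawn, is a 1,3-dipolar cycloaddition of an azomethine imine to an alkene.

One group differs between the two: the propyl member has a propyl group on C8, the dimethylcarbamoyl member a dimethylcarbamoyl group on C8. Left-hand side of each reaction: two separate molecules. One is the azomethine imine `[CH2:7]=[N+:3]1CCC(=O)[N-:4]1`, common to both members, a five-membered ring with a positive charge on N3, which carries the exocyclic methylene C7, and a negative charge on N4. The other is a terminal alkene, C8 double-bonded to the methylene C2: `[CH2:2]=[CH:8]CCC` in the propyl member, `[CH2:2]=[CH:8]C(=O)N(C)C` in the dimethylcarbamoyl member. Right-hand side: one neutral molecule, `CCC[C@H:8]1[CH2:7][N:3]2CCC(=O)[N:4]2[CH2:2]1` for the propyl member and `CN(C)C(=O)[C@@H:8]1[CH2:7][N:3]2CCC(=O)[N:4]2[CH2:2]1` for the dimethylcarbamoyl member, with two five-membered rings sharing a nitrogen-nitrogen bond. New in both members: C7-C8 forms and N4-C2 forms, and the new ring runs N3, C7, C8, C2, N4. No bond breaks as drawn: C7-N3 drops to a single bond, and C8-C2 drops to a single bond. The changed group sits directly on C8, one of the atoms whose bonds change, on both sides: on an alkene carbon on the left, on a ring carbon bonded to C7 and C2 on the right. Its attaching atom is a methylene carbon in the propyl member and the carbonyl carbon in the dimethylcarbamoyl member.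

The structures of reactants and products were optimised once, at B3LYP-D3(BJ)/def2-SVP, and both levels use them; the reaction energies compared are electronic ones, for the gas phase; which member has the lower, that is the more negative, reaction energy is said only for differences above 1.0 kcal/mol; a reaction energy is, for both members, the difference between the separate, relaxed molecules of the two sides, left-hand side subtracted from right-hand side. At B3LYP/def2-SVP, -36.4 kcal/mol is computed as the reaction energy of the propyl member, -35.0 kcal/mol as that of the dimethylcarbamoyl member: the propyl member is lower in reaction energy by 1.4 kcal/mol. At B3LYP-D3(BJ)/def2-SVP the propyl member shows a reaction energy of -42.9 kcal/mol, the dimethylcarbamoyl member one of -42.5 kcal/mol; neither is named as the lower, since 0.4 kcal/mol is too close to call. Run the dimethylcarbamoyl member's reaction forwards and the propyl member's backwards, on paper: the energy of that exchange is the dimethylcarbamoyl member's reaction energy less the propyl member's. From B3LYP/def2-SVP to B3LYP-D3(BJ)/def2-SVP, -6.5 kcal/mol is the shift of the propyl member's reaction energy and -7.5 kcal/mol that of the dimethylcarbamoyl member's; the difference reads +1.4 kcal/mol at B3LYP/def2-SVP and +0.4 kcal/mol at B3LYP-D3(BJ)/def2-SVP and so changes by 1.0 kcal/mol. From 303 reactions of this class 288 pairs were formed and counted: the median sizes are 8.4 kcal/mol for the shift of a reaction energy and 0.7 kcal/mol for the change of a difference; in eight pairs out of ten the change stays at 1.4 kcal/mol or less; a lower member can be named at B3LYP/def2-SVP in 199 pairs: at B3LYP-D3(BJ)/def2-SVP the same member is lower in 174, the other in 2, and the call is too close in 23; the pairs counted for the class include this pair. Given a further pair from this class, take the difference at B3LYP-D3(BJ)/def2-SVP to be its value at B3LYP/def2-SVP: within 1.4 kcal/mol of that value eight times out of ten; the lower member stays the lower in 174 of 199 pairs that can be ranked; single reaction energies are shifted at least twice as much, 8.4 kcal/mol against 0.7 kcal/mol in the median; agreement between the two settings is counted; the accuracy of either level is a separate matter. For this pair the rule is off by 1.0 kcal/mol, a miss within the 1.4 kcal/mol that covers eight pairs in ten; at B3LYP/def2-SVP the lower reaction energy belongs to the propyl member; at B3LYP-D3(BJ)/def2-SVP the call is too close.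

How often such an estimate holds was counted on some computed cases of the class; for further cases it may hold less often.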